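In `CC[B@H-:9](C)[N+:4](C)=[CH2:6]>>CC[B:9](C)[N:4](C)[CH3:6]`, H9-C6 forms. In the same step, B9-H9 breaks. As drawn, from left to right, this step is a hydride shift from boron to carbon in the Lewis adduct of a borane and an imine. The step starts from the Lewis adduct of the borane and the imine, and the B-N bond stays; the saddle point and the path are computed here for that adduct alone, in the gas phase.

On the left of the drawing, B9 carries an ethyl group, a methyl group and H9, and it is bonded to N4. B9 bears the formal negative charge and N4 the formal positive one. N4 also carries a methyl group and is doubly bonded to the methylene carbon C6. On the right, B9 has three neighbours, neither B9 nor N4 bears a formal charge, and C6 has become a methyl group with three hydrogens. C6-N4 drops to a single bond. H9 has to pass from B9 to C6, two atoms linked through N4.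

The calculation located the saddle point of this step and the minima on both sides at B3LYP-D3(BJ)/def2-SVP, and each further level discussed here is a single point on those structures. How high is the barrier at each level? How far does that number differ from one level to the next? The setting, unless another is named: electronic energy, B3LYP-D3(BJ)/def2-SVP, the gas phase, with a barrier measured from the reactant at its lowest located minimum.

The optimisation's own level yields a 29.3 kcal/mol barrier at B3LYP-D3(BJ)/def2-SVP in the gas phase, in electronic energy, above the reactant at its lowest located minimum. Two of the further levels keep the functional of the optimisation and exchange its basis set. The first of these assigns the step a 29.5 kcal/mol barrier at B3LYP-D3(BJ)/6-31G(d)//B3LYP-D3(BJ)/def2-SVP in the gas phase, in electronic energy, above the reactant at its lowest located minimum. The second assigns it a 29.6 kcal/mol barrier at B3LYP-D3(BJ)/def2-TZVP//B3LYP-D3(BJ)/def2-SVP in the gas phase, in electronic energy, above the reactant at its lowest located minimum. The remaining two levels each bring a different functional with a basis set of its own. The first of this pair gives the step a 29.5 kcal/mol barrier at M06-2X/6-311+G(d,p)//B3LYP-D3(BJ)/def2-SVP in the gas phase, in electronic energy, above the reactant at its lowest located minimum. The last level gives it a 29.2 kcal/mol barrier at ωB97X-D/def2-TZVP//B3LYP-D3(BJ)/def2-SVP in the gas phase, in electronic energy, above the reactant at its lowest located minimum.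

Now the product, with its three-coordinate boron and its neutral nitrogen: where does it lie at each level? In the same order, the calculation starts from a reaction energy of -34.1 kcal/mol at B3LYP-D3(BJ)/def2-SVP in the gas phase, in electronic energy, between the reactant and the product, each at its lowest located minimum. The first exchange of basis set yields a reaction energy of -33.4 kcal/mol at B3LYP-D3(BJ)/6-31G(d)//B3LYP-D3(BJ)/def2-SVP in the gas phase, in electronic energy, between the reactant and the product, each at its lowest located minimum. The second yields a reaction energy of -32.8 kcal/mol at B3LYP-D3(BJ)/def2-TZVP//B3LYP-D3(BJ)/def2-SVP in the gas phase, in electronic energy, between the reactant and the product, each at its lowest located minimum. The third further level returns a reaction energy of -34.2 kcal/mol at M06-2X/6-311+G(d,p)//B3LYP-D3(BJ)/def2-SVP in the gas phase, in electronic energy, between the reactant and the product, each at its lowest located minimum. The fourth returns a reaction energy of -34.7 kcal/mol at ωB97X-D/def2-TZVP//B3LYP-D3(BJ)/def2-SVP in the gas phase, in electronic energy, between the reactant and the product, each at its lowest located minimum.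

What remains is the barrier at each further level, set against the level of the optimisation. For the first exchange of basis set, from B3LYP-D3(BJ)/def2-SVP to B3LYP-D3(BJ)/6-31G(d)//B3LYP-D3(BJ)/def2-SVP the barrier, counted from the reactant at its lowest located minimum, moves by 0.2 kcal/mol: the two values count as about the same; both barriers are in electronic energy in the gas phase. For the second, from B3LYP-D3(BJ)/def2-SVP to B3LYP-D3(BJ)/def2-TZVP//B3LYP-D3(BJ)/def2-SVP the barrier, counted from the reactant at its lowest located minimum, moves by 0.3 kcal/mol: the two values count as about the same; both barriers are in electronic energy in the gas phase. At the third further level, from B3LYP-D3(BJ)/def2-SVP to M06-2X/6-311+G(d,p)//B3LYP-D3(BJ)/def2-SVP the barrier, counted from the reactant at its lowest located minimum, moves by 0.2 kcal/mol: the two values count as about the same; both barriers are in electronic energy in the gas phase. At the fourth, from B3LYP-D3(BJ)/def2-SVP to ωB97X-D/def2-TZVP//B3LYP-D3(BJ)/def2-SVP the barrier, counted from the reactant at its lowest located minimum, moves by 0.1 kcal/mol: the two values count as about the same; both barriers are in electronic energy in the gas phase.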